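The bonds to be made and broken in `Fc1cccc([C@@H:4]2[CH:9]=[CH:2][O:1]2)c1>>Fc1cccc(/[CH:4]=[CH:9]\[CH:2]=[O:1])c1` can be read off the atom labels: O1-C4 breaks, and every other change is one of bond order. O1-C2 rises to a double bond, C9-C4 rises to a double bond, and C2-C9 drops to a single bond. No bond forms between atoms that were unconnected in the reactant, and the two sides are isomers.

The reactant is an oxete, a four-membered ring of O1, C2, C9 and C4. C2 and C9 share the one double bond of the ring, and each carries one hydrogen. O1 is bound to C2 and to C4, and it is a vinylic ether oxygen on the side of C2. C4 is the saturated ring carbon: it carries a hydrogen, O1, C9 and the aryl ring, four different substituents, and the drawing fixes its configuration. The aryl ring has its fluorine meta to the carbon bound to C4, and none of its bonds changes in this step.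

A count of electron pairs describes the reorganisation with two curved arrows. The second pair of C2-C9 shifts to lie between C9 and C4, and the pair of O1-C4 shifts to lie between O1 and C2. Both structures are neutral and bear no formal charges.

The ring has then become an open chain with oxygen at one end and the aryl ring at the other. The product is an enal: C2 is an aldehyde carbon bearing one hydrogen, and the double bonds O1-C2 and C9-C4 flank the single bond C2-C9. C4 ceases to be a stereocentre, and the aryl ring and C2 stand cis across C9-C4 as drawn.

How high is the barrier to this ring opening?

Each number in a solvent rests on single points at the gas-phase geometries, in electronic energy at B3LYP-D3(BJ)/def2-SVP, and is set against the gas phase; the barrier is counted from the minimum at the reactant end of the path; up to 0.5 kcal/mol counts as about the same.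

The calculation gives a barrier of 24.3 kcal/mol in the gas phase.

In the conductor-like model acetonitrile lowers the barrier by 1.9 kcal/mol and toluene lowers it by 1.0 kcal/mol.

In SMD acetonitrile lowers the barrier by 1.5 kcal/mol and toluene lowers it by 0.7 kcal/mol.

Which of the two continuum models is used, the conductor-like one or SMD, moves the barrier by no more than 0.5 kcal/mol for either solvent.

Charges are IAO charges.

The labelled atoms are O1, C2, C9 and C4, the atoms of the oxete ring as drawn: at them O1-C4 breaks, O1-C2 and C9-C4 each rise to a double bond, and C2-C9 drops to a single bond.

Signs aside, the labelled atoms bear 0.22 e more charge at the transition state than at the reactant end of the path.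

Take 100 steps computed alike whose labelled atoms bear over 0.10 e more charge, signs aside, at the transition state: acetonitrile in the conductor-like model lowers the barrier in 64 of them, leaves it about the same in 21 and raises it in 15; this step is among the 64 with the lower barrier; in SMD acetonitrile lowers this step's barrier.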